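Begin with what the forecaster could see: the structures, the bonds that change, the level, the medium and the question asked. It saw no number of the calculation. You now get the same view, so look at the step as drawn: `C1COC([C:8](/[CH:7]=[CH:4]/COC[CH:6]=[CH2:5])=[CH2:1])O1>>C1COC([C:8]2=[CH:7][C@@H:4]3COC[C@@H:6]3[CH2:5][CH2:1]2)O1`.

The step drawn here, read from left to right, is an intramolecular Diels-Alder reaction.

What can you read off the drawing? Four carbons make up the diene: C1, C8, C7 and C4, in a row. C8 carries the cyclic acetal group. The alkene is a terminal one, made of C6 and C5, with C5 as its methylene end. A tether of three atoms, carbon, oxygen and carbon, links C4 to C6. Two bonds form, C4-C6 and C1-C5. C7-C8 rises to a double bond, while C4-C7 and C8-C1 drop to single bonds, and C6-C5 drops to a single bond as well. And what do you get out of it? The product has a six-membered carbon ring with one double bond, fused to a five-membered ring that holds the tether's oxygen.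

Now put yourself in the forecaster's place. How high should the barrier be? The forecaster judged that neither partner was electronically activated. It thought the acetal group on C8 at most a weak donor. The forecaster reasoned that the barrier should resemble that of a plain diene adding to a plain alkene. The reactant would also have to leave its extended form and fold the tether, and the forecaster expected that to add to the cost.

What about the two new bonds? The forecaster reasoned that the short tether would pull C6 toward C4. C4-C6 should then be the more advanced bond, and C1-C5 should lag moderately. The forecaster pictured both distances as lying between contact and the final single bonds, and it concluded that the transition state would sit centrally between reactant and product.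

Now turn to the calculation, and take the path as a whole. The path has a single stage. Its saddle point has a single imaginary frequency of 473i cm-1 and a cis ring fusion.

How high is the climb to that point? Unless something else is named, an energy here is an electronic energy at ωB97M-V/def2-TZVP on geometries from B3LYP-D3(BJ)/def2-SVP in the gas phase, and a barrier is counted from the reactant at its lowest located minimum. You may ask whether the medium moves it. Going from the gas phase to the SMD (solvation model based on density) continuum model of acetonitrile at B3LYP-D3(BJ)/def2-SVP, in electronic energy, moves the barrier, counted from the reactant at its lowest located minimum, by 0.3 kcal/mol, which counts as about the same. Going from the gas phase to the SMD (solvation model based on density) continuum model of toluene at B3LYP-D3(BJ)/def2-SVP, in electronic energy, moves the barrier, counted from the reactant at its lowest located minimum, by 0.3 kcal/mol, which counts as about the same. Next come the levels of theory. The barrier in electronic energy above the reactant at its lowest located minimum in the gas phase, always with the saddle point and the minima on both sides as optimised at B3LYP-D3(BJ)/def2-SVP, comes to 20.4 kcal/mol at B3LYP-D3(BJ)/def2-SVP, 25.2 kcal/mol at B3LYP/6-31G(d), 19.2 kcal/mol at B3LYP-D3(BJ)/6-31G(d), 22.1 kcal/mol at B3LYP-D3(BJ)/def2-TZVP and 25.0 kcal/mol at ωB97M-V/def2-TZVP. The blind forecast of 26.0 kcal/mol for the barrier in electronic energy above the reactant at its lowest located minimum at ωB97M-V/def2-TZVP//B3LYP-D3(BJ)/def2-SVP in the gas phase came out 1.0 kcal/mol too high, which counts as a hit.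

And the far end of the path? The step ends with a reaction energy in electronic energy between the separate, relaxed molecules of the two sides at ωB97M-V/def2-TZVP//B3LYP-D3(BJ)/def2-SVP in the gas phase that comes to -42.1 kcal/mol.

Go back now to the saddle point and take a ruler to it. The optimised structure has a C4-C6 distance of 2.32 Å at the transition state. The forecast of 2.20 Å for C4-C6 came out 0.12 Å too short, which counts as a hit. Across the methylene ends, the same structure has a C1-C5 distance of 2.22 Å. The forecast of 2.32 Å for C1-C5 came out 0.10 Å too long, which counts as a hit. C1-C5 at the transition state, 2.22 Å, is shorter than C4-C6, 2.32 Å. The forecaster's guess that C4-C6 would be the more advanced bond does not hold.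

How do the atoms move as they cross the saddle? Of the stretching of the two forming bonds in the imaginary mode, C4-C6 makes up 39%; of the stretching of the two forming bonds in the imaginary mode, C1-C5 makes up 61%.

What does the charge do on the reacting carbons? By bond order is meant the Wiberg bond order in the IAO basis, by charge the IAO charge, at B3LYP-D3(BJ)/def2-SVP. On the methylene end of the diene you find a charge of -0.29 e on C1 at the reactant end of the path, beside a charge of -0.25 e on C1 at the transition state. On the methylene end of the alkene you find a charge of -0.29 e on C5 at the reactant end of the path, beside a charge of -0.27 e on C5 at the transition state. At the carbons that carry the tether, the diene side has a charge of -0.14 e on C4 at the reactant end of the path, beside a charge of -0.14 e on C4 at the transition state. The alkene side has a charge of -0.13 e on C6 at the reactant end of the path, beside a charge of -0.14 e on C6 at the transition state.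

Last question: how far along the way from reactant to product is this structure? The forming bonds show C4-C6 with a bond order of 0.29 and C1-C5 with a bond order of 0.38. Inside the diene unit you read C7-C8 with a bond order of 1.34, C4-C7 with a bond order of 1.52 and C8-C1 with a bond order of 1.48. The alkene unit has C6-C5 with a bond order of 1.55. Put the forming bonds on a scale from reactant to product. C4-C6 stands at 29% of its change in bond order, and C1-C5 stands at 37% of its change in bond order. The saddle point also has a synchronicity of 0.88 at the transition state. The two forming bonds have made 33% of their change in bond order on average at the transition state. The blind forecast that the transition state would be central does not hold: this is an early transition state.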